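The bonds to make and to break stand in this reaction, and you name them by their labels: `C[Si](C)(C)O/[CH:2]=[CH:1]/[CH2:4][O:3][C:6]#[N:8]>>C[Si](C)(C)O[C@@H:2]([CH:1]=[CH2:4])[N:8]=[C:6]=[O:3]`. N8-C2 has to form, and O3-C4 has to break. As drawn, from left to right, this step is a [3,3]-sigmatropic rearrangement of an allylic cyanate or thiocyanate to an isocyanate or isothiocyanate.

What is the reactant? Look at its chain of three carbons first. C1-C2 is the double bond of that chain, and C4 is a methylene carbon joined to C1 by a single bond. C2 carries one hydrogen and an oxygen, and that oxygen links it to a trimethylsilyl group. None of the bonds of this silyl ether oxygen changes in the step. C1 carries one hydrogen, and C4 carries two hydrogens and O3. O3 links C4 to C6, and C6 is tied to N8 by a triple bond: that is the cyanate end of the molecule.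

Where does N8 stand in relation to C2? Count along the chain from N8 and you pass C6, O3, C4 and C1 to reach C2. Those six are the reacting atoms, and at the saddle point they form a ring of six atoms.

What happens to the bonds between them? Four further bonds change order in the same step. C6-O3 rises to a double bond, and C4-C1 rises to a double bond. N8-C6 drops to a double bond, and C1-C2 drops to a single bond.

And what do you have on the right? The product `[CH2:4]=[CH:1][C@@H:2]([N:8]=[C:6]=[O:3])O[Si](C)(C)C` is an isocyanate with a new bond from N8 to C2. C4 is now a methylene end carrying two hydrogens, and C2 is a stereocentre bearing hydrogen, the silyl ether oxygen, N8 and C1.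

Geometries from B3LYP-D3(BJ)/def2-SVP; on them electronic energies in the gas phase, barriers from the reactant at its lowest located minimum. +4.3 kcal/mol: by so much this step's barrier moves from B3LYP-D3(BJ)/def2-SVP, 5.0 kcal/mol, to ωB97M-V/def2-TZVP, 9.3 kcal/mol. Its class, 165 steps computed alike, has a median of +5.1 kcal/mol for that change, with eight of ten from +4.1 kcal/mol to +6.9 kcal/mol: this step lies inside that span. What to allow for on a next step of this class computed alike: 1.8 kcal/mol around the barrier at B3LYP-D3(BJ)/def2-SVP with the class's median added, as in eight of ten or more of these steps. For this step the sum is 10.1 kcal/mol and the barrier at ωB97M-V/def2-TZVP 9.3 kcal/mol: 0.8 kcal/mol apart, within the allowance.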